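The two partners are `C/[CH:9]=[CH:5]/N` and `[NH2:7][N:1]=[CH2:6]`. In the first, C5 carries an amino group and C9 a methyl group, and the two carbons share a double bond. In the second, C6 is a methylene end doubly bonded to N1, and N1 is singly bonded to N7, which carries H7.

Which bonds must change to reach `[H]/[N:7]=[N:1]/[CH2:6][CH:5](N)[CH2:9]C`? C9-H7 forms and C5-C6 forms, while N7-H7 breaks. N7-N1 rises to a double bond. C6-N1 drops to a single bond, and C5-C9 drops to a single bond. The reacting atoms H7, N7, N1, C6, C5 and C9 make up a ring of six atoms at the transition state.

What would one expect from these drawings alone? The forecaster reasoned that the amino group on C5 should make C9 ready to accept H7 as a proton. It reasoned that C5 would then be left short of electrons. The forecaster thought that C6 would be a good partner for C5 only once the proton had largely moved, so it expected N7-H7 to change before C5-C6. The forecaster argued that the closing of C5-C6 would relieve the charge separation continuously, so the path should run in one stage. For the height of the climb, the forecaster reasoned that the matching of the partners should help, while the strength of the bond from N7 to H7 and the six-membered ring would still cost energy. The forecaster judged that a breaking bond well along beside a partly made carbon-carbon bond should give a central transition state.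

Two conventions come next. For the energies, the level is B3LYP-D3(BJ)/def2-SVP in the gas phase and the energies are given in electronic energy, unless something else is named; a barrier is counted from the complex of the two partners. For the bonds, the charges are IAO charges and the bond orders are of Wiberg's kind, in the IAO basis.

Where do H7 and the two carbons C5 and C6 stand on the way up? The calculation finds that at 25% of the stretch of the path in which the bonds change the electronic energy at B3LYP-D3(BJ)/def2-SVP in the gas phase is 22.4 kcal/mol above the complex of the two partners, with C9-H7 at 1.61 Å (bond order 0.18), C5-C6 at 2.36 Å (0.16), N7-H7 at 1.09 Å (0.73).

The thing to look at next is the top of the climb. The calculation gives a 29.4 kcal/mol barrier in electronic energy above the complex of the two partners at B3LYP-D3(BJ)/def2-SVP in the gas phase, and beside it a 34.2 kcal/mol barrier in electronic energy above the complex of the two partners at ωB97M-V/def2-TZVP//B3LYP-D3(BJ)/def2-SVP in the gas phase. On the height: the blind forecast of 27.0 kcal/mol for the barrier in electronic energy above the complex of the two partners at B3LYP-D3(BJ)/def2-SVP in the gas phase came out 2.4 kcal/mol too low.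

Where on the path does this top lie? According to the calculation, the transition state comes at 35% of the stretch of the path in which the bonds change. On its position: the blind forecast that the transition state would be central holds: judged by how far the bond changes have come, the transition state is central.

What remains to look at beyond the top is the distance between C5 and C6, and where H7 has settled. The calculation finds that at 76% of the stretch of the path in which the bonds change the electronic energy at B3LYP-D3(BJ)/def2-SVP in the gas phase is 13.1 kcal/mol above the complex of the two partners, with C9-H7 at 1.10 Å (bond order 0.86), C5-C6 at 1.92 Å (0.73), N7-H7 at 1.84 Å (0.08).

How many stages does the path have? On its shape: the blind forecast that the path would run in one stage holds: the path has a single stage.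

Do the bonds change one after the other? On the sequence: the forecast that N7-H7 would change before C5-C6 along the path has the numbers leaning in its favour: they put N7-H7 ahead, though not by enough on every measure for a firm call.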